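Take the drawn structures and nothing else: `Clc1cccc(c1)NC(COc1ccc(cc1)/C=C1/C(N(C(=O)S1)C[C:1]#[CH:7])=O)=O.C1(CCCCC1)[N:4]=[N+:8]=[N-:3]>>c1c(OCC(=O)Nc2cccc(c2)Cl)ccc(/C=C2\SC(=O)N(C[c:1]3[cH:7][n:4](C4CCCCC4)[n:8][n:3]3)C2=O)c1`. In the substrate, C7 is the terminal alkyne carbon and carries one hydrogen. Its neighbour C1 carries a methylene group, and that methylene is bonded to a ring nitrogen flanked by two carbonyl groups. The same ring holds a sulfur atom, and an aryl ether chain ending in a chlorinated anilide hangs from it, several bonds distant from the alkyne. In the cyclohexyl azide, N4 carries the cyclohexyl group, N8 is the central nitrogen with the formal positive charge, and N3 is the terminal nitrogen with the formal negative charge.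

Read left to right, the step is a cycloaddition of an azide to a terminal alkyne that gives the 1,4-triazole.

What has to change? The new bonds are C7-N4 and C1-N3, and no drawn bond breaks. In the reactants, C7 and C1 share a triple bond, and the azide is drawn with N4-N8 and N8-N3 as double bonds. The drawing leaves several things open. Do the two new bonds have equal lengths at the transition state? What bond orders do they have there, and what remains of the alkyne and azide bonds? Does charge pass between the two molecules, and in which direction? What is the barrier? The source of both energies and geometries is a neural network potential named OrbMol v2. The potential stands in for ωB97M-V/def2-TZVPD. Energies and geometries both include a correction from a small network trained on similar steps at the potential's target DFT level.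

Take the lengths. C7-N4 in the transition state, 2.07 Å, is shorter than C1-N3, 2.24 Å. For comparison, the calculation yields a C7-N4 separation of 1.34 Å at the path's end and C1-N3 measuring 1.36 Å at the product end of the path.

A distance is one thing; how much bonding does it carry? GFN2-xTB supplied charges and Wiberg bond orders. The transition state shows a bond order of 0.28 for C7-N4 at the saddle and a bond order of 0.24 for C1-N3. What of the bonds inside each reactant? The alkyne unit has a bond order of 2.59 for C7-C1 in the transition state, and the azide unit has a bond order of 1.48 for N4-N8 beside a bond order of 2.11 for N8-N3.

Which molecule gives charge, and which receives it? The cyclohexyl azide has given up electron density at the transition state, and the substrate has taken up electron density at the saddle point.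

Now the energies. The measure is gas-phase electronic energy, from the separated molecules.

How large is the barrier? The computation yields a barrier that comes to 16.3 kcal/mol. The path started from one starting conformer.

And how do the two sides of the step compare? They are separated by a reaction energy of -77.3 kcal/mol, between the isolated, relaxed molecules of both sides.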